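The forecaster thought that the carbon-carbon double bond of one molecule would add across the carbon-oxygen double bond of the other. As drawn, from left to right, this step is a [2+2] cycloaddition of two ketenes to a 4-alkylidene beta-lactone (the diketene type). Partner A is `CO[CH:8]=[C:7]=O`, which bears C7 and C8, and partner B is `CC(C)C=[C:6]=[O:4]`, which bears O4 and C6. Partner A bears the methoxy group on C8, and partner B bears an isopropyl group on the carbon next to C6. C7 and C6 are each the central carbon of a cumulated pair of double bonds. The drawn product holds a four-membered lactone ring. C8-C6 and C7-O4 are the two new bonds, while C8-C7 drops to a single bond and C6-O4 drops to a single bond. C7 keeps its other oxygen as a carbonyl group, and C6 keeps its carbon-carbon double bond, now exocyclic to the ring.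

The forecaster mistakenly reasoned that the methoxy group would push electron density onto C8 and make that carbon a soft nucleophilic site; in fact that group pushes π density toward C7, and C8 is nucleophilic because of the ketene oxygen. It reasoned that C6 would be the natural electrophilic site of partner B. The forecaster expected C8-C6 to be the advanced bond at the transition state. It expected that bond to be short yet still longer than a formed single bond. C7-O4 was expected to lag, with O4 only beginning to swing toward C7. The forecaster assumed that the barrier would have to pay for considerable reorganization. It thought that no strong charge separation would be available to stabilise the saddle point. It expected the methoxy group to lower the cost of forming the leading bond, and it judged the product a reasonable sink. The forecaster concluded that the transition state should be central overall, with one bond advanced and the other lagging.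

Where does the optimised saddle point put the reacting atoms? The carbon-carbon contact comes out as C8-C6 measuring 1.95 Å at the transition state. The forecast of 1.95 Å for C8-C6 is exactly the calculated value and counts as a hit. The carbon-oxygen contact appears as C7-O4 measuring 2.39 Å. The forecast of 2.45 Å for C7-O4 is 0.06 Å longer than the calculated value and counts as a hit. For scale, the finished ring has C8-C6 measuring 1.52 Å at the product end of the path and C7-O4 measuring 1.39 Å.

Lengths alone leave open how much bonding has changed. Bond orders are Wiberg bond orders in the IAO basis and charges are IAO charges, at B3LYP-D3(BJ)/def2-SVP. The two forming bonds stand with C8-C6 with a bond order of 0.40 at the transition state and C7-O4 with a bond order of 0.13. The other two changing bonds appear with C8-C7 with a bond order of 1.29 and C6-O4 with a bond order of 1.61. Expressed as progress, C8-C6 has made 41% of its change in bond order, and C7-O4 has made 13% of its change in bond order. On average the two forming bonds stand at 27% of their change in bond order, with a synchronicity of 0.48 at the transition state. The blind forecast that the transition state would be central does not hold: the saddle point is early. Along the path the bonds change in one stage, and along the path C7-O4 lags behind C8-C6.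

What happens to the charges on the four ring atoms? C8 carries -0.15 e on C8 at the reactant end of the path, then -0.06 e on C8 at the transition state. C7 carries 0.35 e on C7 at the reactant end of the path, then 0.45 e on C7 at the transition state. On the other partner, C6 carries 0.41 e on C6 at the reactant end of the path, then 0.31 e on C6 at the transition state. O4 carries -0.29 e on O4 at the reactant end of the path, then -0.45 e on O4 at the transition state. Counted over whole molecules, partner A has given up 0.33 e of charge at the transition state, and partner B has taken up 0.33 e of charge at the transition state. This is more charge separation than the forecaster expected.

The discussion now turns to energies, and the level is ωB97M-V/def2-TZVP//B3LYP-D3(BJ)/def2-SVP in the gas phase and the energies are given in electronic energy, unless something else is named; a barrier is counted from the separated molecules. The frontier orbitals of partner A are the HOMO of partner A at -5.7 eV at B3LYP-D3(BJ)/def2-SVP and the LUMO of partner A at -1.7 eV at B3LYP-D3(BJ)/def2-SVP. Those of partner B are the HOMO of partner B at -6.2 eV at B3LYP-D3(BJ)/def2-SVP and the LUMO of partner B at -1.0 eV at B3LYP-D3(BJ)/def2-SVP. Across the pair, the gap from the HOMO of partner A to the LUMO of partner B at B3LYP-D3(BJ)/def2-SVP, 4.7 eV, and the gap from the HOMO of partner B to the LUMO of partner A at B3LYP-D3(BJ)/def2-SVP, 4.5 eV, are about the same.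

Each partner has to deform to reach the saddle point, and the electronic distortion energy of partner B at B3LYP-D3(BJ)/def2-SVP in the gas phase, 14.4 kcal/mol, is larger than that of partner A, 10.7 kcal/mol. Against this cost stands an electronic interaction energy of -12.9 kcal/mol between the two distorted partners at the transition state at B3LYP-D3(BJ)/def2-SVP in the gas phase. For the step as a whole the calculation has a reaction energy in electronic energy between the separate, relaxed molecules of the two sides at ωB97M-V/def2-TZVP//B3LYP-D3(BJ)/def2-SVP in the gas phase that comes to -39.2 kcal/mol.

How high is the barrier on the way there? It enters with a barrier in electronic energy above the separated molecules at B3LYP-D3(BJ)/def2-SVP in the gas phase that comes to 12.1 kcal/mol. Last stands a barrier in electronic energy above the separated molecules at ωB97M-V/def2-TZVP//B3LYP-D3(BJ)/def2-SVP in the gas phase that comes to 14.8 kcal/mol. The blind forecast of 22.0 kcal/mol for the barrier in electronic energy above the separated molecules at ωB97M-V/def2-TZVP//B3LYP-D3(BJ)/def2-SVP in the gas phase lies 7.2 kcal/mol over the calculated value.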